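The question: what happens along the path of the rearrangement `C=[C:7]=[C:5](O)[CH:1]=O>>C=[CH:7][C:5](O)=[C:1]=O`, and where on that path does the transition state lie?

The answer starts from the drawn structures. In the reactant `C=[C:7]=[C:5](O)[CH:1]=O`, C5 carries a hydroxy group and is joined by a single bond to C1, the carbon of a formyl group, which holds H1 and a doubly bonded oxygen. On its other side C5 is doubly bonded to C7, and C7 is in turn doubly bonded to a terminal methylene carbon, so C7 is the central carbon of an allene unit and bears no hydrogen. In the product `C=[CH:7][C:5](O)=[C:1]=O`, C7 bears the former H1 and C1 holds only its oxygen and C5, with a double bond on each side. The hydroxy group stays on C5, the methylene group stays on C7, and the oxygen stays on C1.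

Setting the two sides against each other gives the bonds that change. C7-H1 forms and C1-H1 breaks. C5-C1 rises to a double bond and C5-C7 drops to a single bond. H1 therefore moves between two carbons that are both bonded to C5. In the transition state the reacting atoms form a ring of four atoms: C1, H1, C7 and C5.

Several questions are open at this stage. How high is the barrier? Where on the path does the transition state lie? How many stages does the path have? And do C7-H1 and C1-H1 change together or one after the other?

Unless something else is named, an energy here is an electronic energy at B3LYP-D3(BJ)/def2-SVP in the gas phase, and a barrier is counted from the minimum at the reactant end of the path. Bond orders are Wiberg bond orders in the IAO basis.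

Look at H1 and its two carbon neighbours at the opening point of the stretch: how far does H1 stand from C7, and what bond order joins it to C1? On the computed path, at 5% of the stretch of the path in which the bonds change the electronic energy at B3LYP-D3(BJ)/def2-SVP in the gas phase is 28.8 kcal/mol above the minimum at the reactant end of the path, with C7-H1 at 1.92 Å (bond order 0.04), C1-H1 at 1.14 Å (0.83).

Next comes the top of the path, with H1 between C1 and C7. The climb to the saddle point comes out as a 49.6 kcal/mol barrier in electronic energy above the minimum at the reactant end of the path at B3LYP-D3(BJ)/def2-SVP in the gas phase. The same saddle point carries a 54.4 kcal/mol barrier in electronic energy above the minimum at the reactant end of the path at ωB97M-V/def2-TZVP//B3LYP-D3(BJ)/def2-SVP in the gas phase. As for its place, the transition state comes at 48% of the stretch of the path in which the bonds change. Judged by how far the bond changes have come, the transition state is central. The path runs in one stage.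

Now the two bonds to H1, each taken on its own. For the new bond, C7-H1 reaches half of its change at 51% of the stretch of the path in which the bonds change. For the old bond, C1-H1 reaches half of its change at 46% of that stretch.

The final place to look at lies on the far side of the stretch: how far does H1 now stand from C1, and what bond order joins it to C7? On the far side, at 96% of the stretch of the path in which the bonds change the electronic energy at B3LYP-D3(BJ)/def2-SVP in the gas phase is 21.9 kcal/mol above the minimum at the reactant end of the path, with C7-H1 at 1.12 Å (bond order 0.87), C1-H1 at 1.96 Å (0.04). In the calculation, the point at 96% of that stretch is not the path's end: its energy stands 27.4 kcal/mol above the minimum at the product end of the path. The calculation gives a -5.5 kcal/mol reaction energy in electronic energy between the minima at the two ends of the path at B3LYP-D3(BJ)/def2-SVP in the gas phase.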